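`Br[c:8]1[cH:9][cH:6]o[cH:4]1.Fc1ccc([CH:5]=[O:2])cc1`

The ring to watch is the ring of six reacting atoms at the saddle point, C4, C8, C9, C6, C5 and O2, and it belongs to this reaction: `Br[c:8]1[cH:9][cH:6]o[cH:4]1.Fc1ccc([CH:5]=[O:2])cc1>>Fc1ccc([C@@H:5]2[C@@H:6]3O[C@@H:4]([C:8](Br)=[CH:9]3)[O:2]2)cc1`. The step drawn here, read from left to right, is a hetero-Diels-Alder reaction of a diene with a heterodienophile.

Start with the drawing. On the left is a furan ring with bromine on C8, and beside it an aldehyde on a fluorinated benzene ring, with its carbon-oxygen double bond running from C5 to O2. Two bonds form, C6-C5 and C4-O2. C9-C8 rises to a double bond. C6-C9 and C8-C4 each drop to a single bond, and C5-O2 drops to a single bond. In the product the furan oxygen bridges C4 and C6, bromine still sits on C8, and the fluorinated ring sits on C5. The transition state is exo.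

The saddle point and the minima on both sides were optimised at B3LYP-D3(BJ)/def2-SVP, and every other level here is a single point on those geometries. As a synthetic chemist I have two plain questions. How high is the climb to this saddle point, and what does the step cost or pay overall? And how much do those numbers shift when someone picks another level?

Energies are given in electronic energy at B3LYP-D3(BJ)/def2-SVP in the gas phase and a barrier is counted from the separated molecules, unless something else is named. On that footing the step has a barrier of 26.1 kcal/mol above the separated molecules, in electronic energy at B3LYP-D3(BJ)/def2-SVP in the gas phase. Its energy balance is an 8.4 kcal/mol reaction energy between the separate, relaxed molecules of the two sides, in electronic energy at B3LYP-D3(BJ)/def2-SVP in the gas phase.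

Now take the dispersion term away and keep the basis set. The calculation then gives a barrier of 33.2 kcal/mol above the separated molecules, in electronic energy at B3LYP/def2-SVP//B3LYP-D3(BJ)/def2-SVP in the gas phase. Beside it stands a 15.3 kcal/mol reaction energy between the separate, relaxed molecules of the two sides, in electronic energy at B3LYP/def2-SVP//B3LYP-D3(BJ)/def2-SVP in the gas phase. At B3LYP-D3(BJ)/def2-SVP, in electronic energy, the D3(BJ) dispersion term lowers the barrier, counted from the separated molecules, by 7.1 kcal/mol.

The third level keeps the basis set and the dispersion term and changes the functional. Here the step has a barrier of 21.9 kcal/mol above the separated molecules, in electronic energy at PBE0-D3(BJ)/def2-SVP//B3LYP-D3(BJ)/def2-SVP in the gas phase. The energy balance of the two sides is a 0.4 kcal/mol reaction energy between the separate, relaxed molecules of the two sides, in electronic energy at PBE0-D3(BJ)/def2-SVP//B3LYP-D3(BJ)/def2-SVP in the gas phase. From B3LYP-D3(BJ)/def2-SVP to PBE0-D3(BJ)/def2-SVP//B3LYP-D3(BJ)/def2-SVP the barrier, counted from the separated molecules, falls by 4.2 kcal/mol; both barriers are in electronic energy in the gas phase.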